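`CC(C)O/[CH:9]=[CH:1]\[CH2:3][O:4][C:5]#[N:2]>>CC(C)O[C@@H:9]([CH:1]=[CH2:3])[N:2]=[C:5]=[O:4]`

`c1ccc(/[CH:9]=[CH:1]\[CH2:3][O:4][C:5]#[N:2])nc1>>c1ccc([C@@H:9]([N:2]=[C:5]=[O:4])[CH:1]=[CH2:3])nc1`

Each of the two reactions drawn here, read from left to right, is a [3,3]-sigmatropic rearrangement of an allylic cyanate or thiocyanate to an isocyanate or isothiocyanate.

Same in both: an allyl chain of C3, C1 and C9, with the double bond between C1 and C9 and a methylene at C3. That methylene carries a cyanate group through O4, and C5 is bonded to O4 and triple-bonded to N2. Each reactant is an allylic cyanate.

Bond changes, identical for both members: N2-C9 forms and O4-C3 breaks. C1-C9 drops to a single bond, C3-C1 rises to a double bond, and C5-O4 rises to a double bond. N2-C5 is triple in the reactant and double in the product. The reacting atoms N2, C5, O4, C3, C1 and C9 form a ring of six atoms at the transition state.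

The one change is the group on C9, an atom that gains a bond, the new one to N2. In the isopropoxy member it is an isopropoxy group, joined to C9 through its oxygen. In the 2-pyridyl member it is a 2-pyridyl group, joined through the ring carbon next to the ring nitrogen.

Each product is an isocyanate: N2 sits on C9, with C5 between N2 and O4. C9 also carries a hydrogen, the changed group and a vinyl group made of C1 and C3, with C3 as its methylene end.

The numbers compared are barriers at B3LYP-D3(BJ)/def2-SVP in the gas phase; at 1.0 kcal/mol or less a gap counts as too close to call; both kinds of energy rest on the geometries computed at B3LYP-D3(BJ)/def2-SVP, and the harmonic frequencies are computed there too; either member's barrier starts from the reactant at its lowest located minimum; a free energy here means 298.15 K and an ideal gas at 1 atm for every molecule.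

In electronic energy, the isopropoxy member has a barrier of 9.3 kcal/mol and the 2-pyridyl member one of 15.5 kcal/mol, a gap of 6.2 kcal/mol with the isopropoxy member as the lower.

In free energy the barrier is 8.7 kcal/mol for the isopropoxy member and 15.5 kcal/mol for the 2-pyridyl member: the two lie 6.8 kcal/mol apart, and the isopropoxy member has the lower barrier.

Between electronic energy and free energy the two barriers move by -0.6 kcal/mol (the isopropoxy member) and 0.0 kcal/mol (the 2-pyridyl member); the gap, the 2-pyridyl member's barrier less the isopropoxy member's, goes from +6.2 kcal/mol to +6.8 kcal/mol: a move of 0.6 kcal/mol.

Across 206 counted pairs of 148 reactions in this class, a gap moves by 0.4 kcal/mol in the median where a barrier moves by 0.6 kcal/mol (sizes alone), and by 1.1 kcal/mol or less in eight pairs of ten; of the 141 pairs whose gap is called in electronic energy, the order in free energy is the same in 125, the reverse in none and too close to call in 16; the count takes in this pair too.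

If a further pair of this class is in question, the gap in electronic energy stands for the gap in free energy, give or take 1.1 kcal/mol in eight cases of ten; a barrier by itself moves by 0.6 kcal/mol in the median, more than a gap (0.4 kcal/mol) but less than twice as far; what is counted is what the change of the kind of energy does to a pair's gap, not the error of the harmonic treatment.

This pair's own move of the gap, 0.6 kcal/mol, lies within the 1.1 kcal/mol that covers eight cases of ten; the order of the two holds, with the isopropoxy member the lower in electronic energy as in free energy.

How often such an estimate holds was counted on some computed cases of the class; for further cases it may hold less often.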